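The part that moves here is the bond from a carbonyl carbon to an amide nitrogen, and I want you to look at it in two compounds side by side. The first is `c1c(c(cc(c1)/C=C/[C:6](=[O:1])[NH:4][c:2]1ccs[c:3]1C(=O)OC)O)O`, molecule A, where the bond is C6-N4. The second is `c1c2cc(-c3ccccn3)n[c:7]([NH:10][C:11](=[O:9])[C:12](C)(C)C)c2ccc1`, molecule B, where the bond is C11-N10. Each shows a turn about the bond from carbon to nitrogen in an N-aryl amide. At the bond itself the two drawings share a good deal. Each nitrogen carries a hydrogen, a carbonyl group and a carbon of an aromatic ring, and each carbonyl carbon carries one further carbon group. The differences sit on those outer positions. In molecule A, C6 bears an alkene chain ending in a benzene ring with two hydroxyl groups, and N4 sits on C2 of a thiophene whose neighbouring ring carbon C3 holds a methyl ester. In molecule B, C11 bears a tert-butyl group through C12, and N10 sits on C7 of an isoquinoline, a carbon bonded to the ring nitrogen, with a pyridine ring attached further round that same ring. Both geometries and energies stem from OrbMol v2, which is a neural network potential. Take molecule A first and use the carbonyl oxygen as your reference point. In the first minimum C2 of molecule A stands on the side of O1, and in the second minimum H4 does. The torsion O1-C6-N4-H4 of molecule A is about 180° in the first minimum, 69° in the transition state and about 15° in the second minimum. Now watch the turning bond itself. C6-N4 of molecule A goes from 1.38 Å in the first minimum to 1.45 Å at the transition state and to 1.39 Å in the second minimum. C6-O1 of molecule A moves from 1.22 Å through 1.20 Å at the saddle point to 1.21 Å. The nitrogen changes shape on the way over as well. In the first minimum the sum of the three bond angles at N4 of molecule A is 360°, at the transition state about 345°, in the second minimum 360°. At the saddle point both groups on N4 of molecule A lean toward O1, one on each face of the carbonyl plane. The thiophene ring follows along. At the transition state the tilt about C2-N4, counted from flat, of molecule A comes to about 25°; it is about 0° in the first minimum and about 20° in the second minimum. Now the energies. Counting starts at the first minimum, with gas-phase electronic energy. Getting across costs a 16.6 kcal/mol barrier for molecule A. A single starting conformer stands behind each barrier. The second minimum of molecule A sits 6.1 kcal/mol above the first. That leaves 10.5 kcal/mol for the reverse step of molecule A. The potential was built to copy ωB97M-V in def2-TZVPD. Molecule B runs through the same turn, with O9 as the reference point. In the first minimum C7 of molecule B stands on the side of O9, and in the second minimum H10 does. C11-N10 of molecule B reads 1.46 Å at the saddle point, against 1.38 Å in the first minimum and 1.39 Å in the second minimum. Look at the outer groups as well, the tert-butyl group at one end and the isoquinoline at the other. A turn about C12-C11 of molecule B comes with the motion. A turn about N10-C7 of molecule B comes with the motion. The turn takes a climb of 10.5 kcal/mol to the saddle point for molecule B. Counted from the start, the final form of molecule B is 3.6 kcal/mol higher. A single way over the top was found per molecule, and others may exist. Now set the two compounds side by side. From molecule B to molecule A the barrier goes up by 6.1 kcal/mol. Keep the hydroxyl-bearing benzene ring and the pyridine ring in view when you read that gap. These molecules differ in more than the groups next to the axis.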